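Which bonds have to be made and broken in `CC(=O)OC[C:6]1=[CH:7][C@H:2](C)[S:3](=O)(=O)[CH2:1]1>>CC(=O)OC[C:6](/[CH:7]=[CH:2]\C)=[CH2:1].O=[S:3]=O`? C2-S3 breaks and C1-S3 breaks. No new bond forms between atoms that were apart. Three further bonds keep their atoms and change in order: C2-C7 rises to a double bond, C6-C1 rises to a double bond, and C7-C6 drops to a single bond.

What does the starting structure hold? `CC(=O)OC[C:6]1=[CH:7][C@H:2](C)[S:3](=O)(=O)[CH2:1]1` is a five-membered ring of C1, C6, C7, C2 and S3. S3 is a sulfur atom with two doubly bonded oxygens, and it stands between C1 and C2. C1 is a ring methylene. C6 and C7 share the one double bond of the ring, and C7 bears a single hydrogen. C2 bears a methyl group and a hydrogen, and it is the one stereocentre of the molecule. C6 carries the side chain: a methylene group whose oxygen belongs to an acetate ester.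

What leaves? Both ring bonds of S3 are lost, so the ring opens, and sulfur departs with its two oxygens as `O=S=O`, sulfur dioxide.

What stays behind? The organic product is the diene `[CH2:1]=[C:6](/[CH:7]=[CH:2]\C)COC(C)=O`, an open chain. Its four carbons stand in a row, C1, C6, C7, C2, with a double bond at each end of the row and a single bond in the middle. C1 is now a terminal methylene. C2 is a doubly bonded carbon with its methyl group and is a stereocentre no longer. As drawn, the methyl group and C6 lie on the same side of the double bond at C2. The ester group comes through with its bonds as they were drawn.

How high is the barrier to this ring opening?

Energies are electronic, at B3LYP-D3(BJ)/def2-SVP; the barrier is counted from the minimum at the reactant end of the path; each number in a solvent rests on single points at the gas-phase geometries and is set against the gas phase; 0.5 kcal/mol or less counts as about the same.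

The calculation finds a barrier of 20.0 kcal/mol in the gas phase for this step.

For acetonitrile, the conductor-like model raises the barrier by 3.1 kcal/mol; SMD raises it by 3.1 kcal/mol.

For toluene, the conductor-like model raises the barrier by 1.9 kcal/mol; SMD raises it by 1.8 kcal/mol.

Acetonitrile leaves the barrier 1.2 kcal/mol above where toluene leaves it, both in the conductor-like model.

The charges are IAO charges.

The labelled atoms are C1, C2, C6 and C7 of the ring and S3 between C1 and C2, where C2-S3 breaks, C1-S3 breaks, C2-C7 rises to a double bond, C6-C1 rises to a double bond and C7-C6 drops to a single bond.

Signs aside, the labelled atoms bear 0.64 e less charge at the transition state than at the reactant end of the path.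

Take 100 steps computed alike whose labelled atoms bear over 0.10 e less charge, signs aside, at the transition state: acetonitrile in the conductor-like model lowers the barrier in 31 of them, leaves it about the same in 36 and raises it in 33; this step is among the 33 with the higher barrier; in SMD acetonitrile raises this step's barrier. On the same geometries the more reliable ωB97M-V/def2-TZVP gives this step a gas-phase barrier of 36.0 kcal/mol.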